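`Fc1cc(F)cc([C:1]#[N+:4][N-:6][C:2](c2ccccc2)=[O:3])c1`

Four bonds have to be made or changed here, C1-O3, N6-C2, C1-N4 and C2-O3, and each can be found by its labels in the reaction as drawn: `Fc1cc(F)cc([C:1]#[N+:4][N-:6][C:2](c2ccccc2)=[O:3])c1>>Fc1cc(F)cc(-[c:1]2[o:3][c:2](-c3ccccc3)[n:6][n:4]2)c1`. As drawn, from left to right, this step is a ring closure of an N-acyl nitrile imine to a 1,3,4-oxadiazole.

The reactant is one open chain of five reacting atoms: C1, N4, N6, C2 and O3. At one end stands C1, which carries a phenyl ring with two fluorines, both meta to the point of attachment, and which is joined to N4 by a triple bond. N4 bears a formal plus charge and has a single bond to N6, which bears a formal minus charge. N6 has a single bond to C2, the carbonyl carbon of a benzoyl group. C2 thus holds a plain phenyl ring and a double bond to O3, the atom at the other end of the chain. None of the five reacting atoms carries a hydrogen.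

C1-O3 is the one new bond, and it joins the two ends of the chain. The drawn structures mark no bond as breaking. C1-N4 drops to a double bond, C2-O3 drops to a single bond, and N6-C2 rises to a double bond. The two nitrogens stay joined to each other. One molecule goes in and one comes out, with the same atoms.

New in the product is a five-membered ring in which O3 is bound to both C1 and C2, and the formal charges on N4 and N6 are gone. C1 still bears the difluorophenyl ring, and C2 the plain phenyl ring.

Counted from the reactant at its lowest located minimum: electronic energies, gas phase, geometries from B3LYP-D3(BJ)/def2-SVP throughout. This step's barrier reads 6.3 kcal/mol at B3LYP-D3(BJ)/def2-SVP and 6.1 kcal/mol at B3LYP-D3(BJ)/def2-TZVP, a move by -0.2 kcal/mol. The class's own record, 97 steps computed alike: a median move of -0.2 kcal/mol, eight of ten from -0.9 kcal/mol to -0.1 kcal/mol: this step lies inside that span. The class's median move, -0.2 kcal/mol, is small: what counts on a next step of this class computed alike is the allowance: the barrier at B3LYP-D3(BJ)/def2-SVP with the median added came within 0.7 kcal/mol of the barrier at B3LYP-D3(BJ)/def2-TZVP in eight of ten or more of these steps. For this step the sum is 6.1 kcal/mol and the barrier at B3LYP-D3(BJ)/def2-TZVP 6.1 kcal/mol: 0.0 kcal/mol apart, within the allowance; taken as it is, the barrier at B3LYP-D3(BJ)/def2-SVP misses that at B3LYP-D3(BJ)/def2-TZVP by 0.2 kcal/mol; this step is itself among the 97 steps counted.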